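`CC(C)/[CH:8]=[S+:6]/[O-:1].C1CC([CH:7]=[CH2:9])C1>>CC(C)[C@@H:8]1[S:6][O:1][C@@H:7](C2CCC2)[CH2:9]1`

`CC(C)/[CH:8]=[S+:6]/[O-:1].Fc1c(F)c(F)c([CH:7]=[CH2:9])c(F)c1F>>CC(C)[C@H:8]1[S:6][O:1][C@H:7](c2c(F)c(F)c(F)c(F)c2F)[CH2:9]1`

Read from left to right, both reactions drawn here are of one class: each is a 1,3-dipolar cycloaddition of a sulfine (a thiocarbonyl oxide) to an alkene.

Both reactions start from the same sulfine, and both join it to an alkene carrying one substituent. In the sulfine, C8 carries an isopropyl group and one hydrogen and is double-bonded to S6, which in turn is singly bonded to O1; the formal positive charge stands on S6 and the formal negative charge on O1. The alkene of each member has a terminal methylene carbon, C9, double-bonded to C7, a carbon with one hydrogen and one substituent. In the cyclobutyl member and in the pentafluorophenyl member alike, C8-C9 forms between the sulfine carbon and the methylene end, and O1-C7 forms between the sulfine oxygen and the substituted alkene carbon. C8-S6 drops to a single bond, and C9-C7 drops to a single bond. Every atom of both partners stays in the product. The one group that is changed stands directly on C7, an atom that gains a bond: the cyclobutyl member carries there a saturated ring of four carbons, the pentafluorophenyl member a benzene ring with fluorine on all five free positions. Each product is a saturated ring of five atoms, running C8, S6, O1, C7, C9, with sulfur and oxygen joined to each other and no formal charge left. Its C8 bears the isopropyl group, and its C7 bears the cyclobutyl or the pentafluorophenyl group.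

The level B3LYP-D3(BJ)/def2-SVP and the gas phase apply to every barrier here; two barriers that lie 1.0 kcal/mol or less apart count as too close to call; the two barriers have the same kind of zero: the separated molecules; no structure is optimised anew for the other kind of energy: geometries and harmonic frequencies are those of B3LYP-D3(BJ)/def2-SVP; for the free energies every molecule counts as an ideal gas at 1 atm and 298.15 K; the free energy, unlike the electronic energy, counts that two separate molecules give up free motion to reach one saddle point.

The cyclobutyl member comes to a barrier of 7.3 kcal/mol in electronic energy, the pentafluorophenyl member to one of 4.6 kcal/mol; between the two lies a gap of 2.7 kcal/mol, the pentafluorophenyl member being the lower.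

The barriers in free energy are 21.5 kcal/mol for the cyclobutyl member and 19.2 kcal/mol for the pentafluorophenyl member; between the two lies a gap of 2.3 kcal/mol, the pentafluorophenyl member being the lower.

From electronic energy to free energy the cyclobutyl member's barrier moves by +14.2 kcal/mol and the pentafluorophenyl member's by +14.6 kcal/mol; taken as the pentafluorophenyl member's barrier less the cyclobutyl member's, the gap is -2.7 kcal/mol in electronic energy and -2.3 kcal/mol in free energy, a move of 0.4 kcal/mol.

Across 436 counted pairs of 356 reactions in this class, the same change of the kind of energy moves a barrier by 14.8 kcal/mol in the median and a pair's gap by 0.4 kcal/mol, sizes without sign; eight of ten gaps move by 0.8 kcal/mol or less; of the 297 pairs whose gap is called in electronic energy, the order in free energy is the same in 245, the reverse in none and too close to call in 52; this pair is among those counted.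

Should a further pair of this class come up, what the gap is in electronic energy serves as the estimate in free energy, and eight of ten stay within 0.8 kcal/mol of that; against a gap's 0.4 kcal/mol, a barrier's own median move is 14.8 kcal/mol: twice as much or more; none of these numbers says how accurate the harmonic treatment is.

With 0.4 kcal/mol, the move of this pair's gap lies within the allowance of 0.8 kcal/mol; the pentafluorophenyl member has the lower barrier in electronic energy and in free energy alike: the order holds.

How often such an estimate holds was counted on some computed cases of the class; for further cases it may hold less often.

Oxidised sulfur needs a larger basis than def2-SVP. B3LYP-D3(BJ)/def2-SVP puts the electronic barriers too low: on the same geometries ωB97M-V/def2-TZVP gives 18.2 kcal/mol for the cyclobutyl member and 16.7 kcal/mol for the pentafluorophenyl member.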